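What does a forecaster think on seeing `N[C:6](C/[CH:4]=[CH:7]\N)=[CH2:2]` set beside `N[C:6]12C[CH:4]1[CH:7](N)[CH2:2]2`? The forecaster thought of a thermal union of two alkenes at both ends. It reasoned that such a union should be disfavoured by its orbitals, so the barrier would be large from the outset. The forecaster argued further that the product cage should be costly to build, and that this cost would be felt ahead of the saddle point.

What can be read from the drawing alone? In the open chain C6 carries an amino group and a double bond to C2. A single methylene group links C6 to C4, and C4 is doubly bonded to C7, which bears the second amino group. In the product C6-C4 is a new bond and C7-C2 is a new bond. C6-C2 drops to a single bond, and C7-C4 drops to a single bond. The four reacting atoms make up a ring of four atoms at the transition state.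

What would temper the barrier? The forecaster reasoned that each amino group should polarise its alkene, so that C2 and C4 would act as nucleophilic ends. It reasoned that C6 and C7 would carry some positive character. The forecaster pictured each new bond as joining a nucleophilic end to an amino-bearing carbon, and it thought that this should let the two bonds close unevenly and should ease the climb. The forecaster concluded that the disfavoured union and the costly cage would still outweigh this help.

Which bond would be further on? The forecaster expected C6-C4 to be the more advanced, since it thought that the methylene link would keep those two atoms close. It expected C7-C2 to trail and to be the longer contact. The forecaster judged that the saddle point should already look like the cage in part, and it expected a central position on the path.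

Now the calculation, one question at a time. How close have C6 and C4 come at the saddle point? The optimised structure has a C6-C4 distance of 2.27 Å at the transition state, against a C6-C4 distance of 1.55 Å at the product end of the path. On this distance, the blind forecast of 2.10 Å for C6-C4 at the transition state is 0.17 Å shorter than the calculated value.

And the other pair of atoms? Here the geometry shows a C7-C2 distance of 1.90 Å, to be set beside a C7-C2 distance of 1.58 Å at the product end of the path. The blind forecast of 2.35 Å for C7-C2 at the transition state is 0.45 Å longer than the calculated value.

Distances say where the atoms stand; how much bonding is there between them? A convention has to be known for that: the charges are IAO charges and the bond orders are of Wiberg's kind, in the IAO basis, at B3LYP-D3(BJ)/def2-SVP. By this count the two contacts carry a bond order of 0.30 for C6-C4 at the transition state and a bond order of 0.61 for C7-C2. The two former double bonds stand at a bond order of 1.27 for C6-C2 and a bond order of 1.28 for C7-C4. How much of the way is that? C6-C4 has covered 34% of the way to its product bond order, while C7-C2 has covered 64% of the way to its product bond order. The blind forecast that C6-C4 would be the more advanced, with C7-C2 trailing as the longer contact, does not hold.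

Where on the path does that put the saddle point? In the calculation on average the two forming bonds stand at 49% of their change in bond order. As to its position, the blind forecast that the transition state would be central holds: this is a central transition state.

How high is the climb, and counted from where? The convention comes before the number: barriers are counted from the minimum at the reactant end of the path; unless something else is named they are given in electronic energy, in the gas phase, at ωB97M-V/def2-TZVP//B3LYP-D3(BJ)/def2-SVP. The end point of the path lies at a reaction energy of 18.4 kcal/mol in electronic energy between the minima at the two ends of the path at ωB97M-V/def2-TZVP//B3LYP-D3(BJ)/def2-SVP in the gas phase. For the saddle point the calculation finds a barrier of 66.1 kcal/mol in electronic energy above the minimum at the reactant end of the path at ωB97M-V/def2-TZVP//B3LYP-D3(BJ)/def2-SVP in the gas phase. For this height, the blind forecast of 52.0 kcal/mol for the barrier in electronic energy above the minimum at the reactant end of the path at ωB97M-V/def2-TZVP//B3LYP-D3(BJ)/def2-SVP in the gas phase lies 14.1 kcal/mol under the calculated value.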